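The question is what a change of level of theory does to the barrier of one saddle point.

The step as drawn is `COc1ccccc1[C:9]#[C:6][CH2:1][O:7][S@:4](C)=O>>COc1ccccc1[C:9](=[C:6]=[CH2:1])[S@@:4](C)(=O)=[O:7]`. On the left, C9 carries an aryl ring with a methoxy group in the ortho position, and C9 is joined to C6 by a triple bond. C6 is bonded to the methylene carbon C1, and C1 carries O7. O7 stands between C1 and S4, and S4 carries a methyl group and a doubly bonded oxygen. On the right, C9 carries the aryl ring and S4, and C1 is the methylene end of a chain of three carbons joined by two double bonds. S4 now carries the methyl group and two doubly bonded oxygens, one of them O7.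

Reading the two sides against each other, C9-S4 forms and C1-O7 breaks. C6-C1 rises to a double bond, O7-S4 rises to a double bond, and C9-C6 is drawn triple on the left and double on the right. The step drawn here, read from left to right, is a [2,3] rearrangement of a propargyl sulfinate to an allenyl sulfone. At the saddle point the reacting atoms form a ring of five atoms.

The saddle point and the minima on both sides were optimised at B3LYP-D3(BJ)/def2-SVP in gas phase, and every other level is a single point on those geometries. What does each change of level do to the barrier? How high is the barrier at each level? And what reaction energy goes with each level?

What follows is electronic energy at B3LYP-D3(BJ)/def2-SVP in the gas phase wherever nothing else is named, with each barrier counted from the reactant at its lowest located minimum.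

Two levels share the basis set of the geometry's own level. For the first of them, in electronic energy in the gas phase, the change from B3LYP-D3(BJ)/def2-SVP to B3LYP/def2-SVP//B3LYP-D3(BJ)/def2-SVP raises the barrier, counted from the reactant at its lowest located minimum, by 4.2 kcal/mol. For the second, in electronic energy in the gas phase, the change from B3LYP-D3(BJ)/def2-SVP to ωB97X-D/def2-SVP//B3LYP-D3(BJ)/def2-SVP raises the barrier, counted from the reactant at its lowest located minimum, by 5.9 kcal/mol.

Two further levels keep the functional of that second level and take other basis sets. With the first of these, in electronic energy in the gas phase, the change from B3LYP-D3(BJ)/def2-SVP to ωB97X-D/def2-TZVP//B3LYP-D3(BJ)/def2-SVP moves the barrier, counted from the reactant at its lowest located minimum, by 0.5 kcal/mol, which counts as about the same. With the other, in electronic energy in the gas phase, the change from B3LYP-D3(BJ)/def2-SVP to ωB97X-D/6-311+G(d,p)//B3LYP-D3(BJ)/def2-SVP raises the barrier, counted from the reactant at its lowest located minimum, by 2.4 kcal/mol.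

One level remains, with a functional and a basis set of its own. There, in electronic energy in the gas phase, the change from B3LYP-D3(BJ)/def2-SVP to M06-2X/6-31G(d)//B3LYP-D3(BJ)/def2-SVP raises the barrier, counted from the reactant at its lowest located minimum, by 5.2 kcal/mol.

Now the barriers themselves, level by level in that order. The starting point is a barrier in electronic energy above the reactant at its lowest located minimum at B3LYP-D3(BJ)/def2-SVP in the gas phase that comes to 34.5 kcal/mol. Then comes a barrier in electronic energy above the reactant at its lowest located minimum at B3LYP/def2-SVP//B3LYP-D3(BJ)/def2-SVP in the gas phase that comes to 38.7 kcal/mol. Next stands a barrier in electronic energy above the reactant at its lowest located minimum at ωB97X-D/def2-SVP//B3LYP-D3(BJ)/def2-SVP in the gas phase that comes to 40.4 kcal/mol. The calculation continues with a barrier in electronic energy above the reactant at its lowest located minimum at ωB97X-D/def2-TZVP//B3LYP-D3(BJ)/def2-SVP in the gas phase that comes to 34.0 kcal/mol. After it comes a barrier in electronic energy above the reactant at its lowest located minimum at ωB97X-D/6-311+G(d,p)//B3LYP-D3(BJ)/def2-SVP in the gas phase that comes to 36.9 kcal/mol. The list closes with a barrier in electronic energy above the reactant at its lowest located minimum at M06-2X/6-31G(d)//B3LYP-D3(BJ)/def2-SVP in the gas phase that comes to 39.7 kcal/mol.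

The two ends of the step remain, taken in the order used for the barriers. The list opens with a reaction energy of 1.9 kcal/mol in electronic energy between the separate, relaxed molecules of the two sides at B3LYP-D3(BJ)/def2-SVP in the gas phase. Then comes a reaction energy of 6.5 kcal/mol in electronic energy between the separate, relaxed molecules of the two sides at B3LYP/def2-SVP//B3LYP-D3(BJ)/def2-SVP in the gas phase. Next stands a reaction energy of 1.0 kcal/mol in electronic energy between the separate, relaxed molecules of the two sides at ωB97X-D/def2-SVP//B3LYP-D3(BJ)/def2-SVP in the gas phase. The calculation continues with a reaction energy of -11.9 kcal/mol in electronic energy between the separate, relaxed molecules of the two sides at ωB97X-D/def2-TZVP//B3LYP-D3(BJ)/def2-SVP in the gas phase. After it comes a reaction energy of -1.5 kcal/mol in electronic energy between the separate, relaxed molecules of the two sides at ωB97X-D/6-311+G(d,p)//B3LYP-D3(BJ)/def2-SVP in the gas phase. The list closes with a reaction energy of 1.4 kcal/mol in electronic energy between the separate, relaxed molecules of the two sides at M06-2X/6-31G(d)//B3LYP-D3(BJ)/def2-SVP in the gas phase.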